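Groups on the reacting atoms, read off `FC(F)(F)[C:8]([CH:6]=[C:9]=[O:3])=[O:10].C1COC([CH:4]=[O:1])O1>>FC(F)(F)[C:8]1=[CH:6][C:9](=[O:3])[O:1][C@H:4](C2OCCO2)[O:10]1`: C8 carries the trifluoromethyl group, and C4 carries a hydrogen and a dioxolane ring, attached through the ring carbon that stands between the two ring oxygens.

As drawn, from left to right, this step is a [4+2] cycloaddition of an alpha-oxoketene with a carbonyl compound to a 1,3-dioxin-4-one.

Now the partners, for my own later reference. The ketene has C9 double-bonded to both O3 and C6, and C6, which bears one hydrogen, is joined to C8, a ketone carbon with O10 as its oxygen. The other molecule is an aldehyde with C4 as its carbonyl carbon and O1 as its oxygen. The product side holds one molecule, with a six-membered ring that has the dioxolane ring as a substituent. Going round that ring from C8, the atoms run C6, C9, O1, C4, O10 and back to C8.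

Two bonds form: O10-C4 joins the ketone oxygen to the aldehyde carbon, and C9-O1 joins the aldehyde oxygen to the ketene carbon. No bond breaks outright. O10-C8 drops to a single bond, C4-O1 drops to a single bond, and C6-C9 drops to a single bond. C8-C6 rises to a double bond, which puts the trifluoromethyl group on an alkene carbon that also holds the ring oxygen O10. C9 now carries O3 as a carbonyl oxygen and O1 as a ring oxygen. C4 now has four different groups, namely O1, O10, hydrogen and the dioxolane ring, and the product is drawn with one configuration there.

The comparison is of electronic energies in the gas phase; the geometries come from B3LYP-D3(BJ)/def2-SVP and stay the same at both levels; a reaction energy is the difference between the separate, relaxed molecules of the two sides.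

For this step the calculation gives a reaction energy of -30.5 kcal/mol at B3LYP/def2-SVP and of -37.8 kcal/mol at B3LYP-D3(BJ)/def2-SVP: a shift of -7.3 kcal/mol.

Among the 473 steps counted for this class, the median shift is -6.1 kcal/mol, with eight of ten between -7.6 kcal/mol and -4.3 kcal/mol; among those counted, this step lies inside that span.

For a further step of this class, take 6.1 kcal/mol off the value at B3LYP/def2-SVP, and the result estimates its reaction energy at B3LYP-D3(BJ)/def2-SVP, usually to within 1.8 kcal/mol, as far as that span reaches from the median; it is the shift's spread that the margin measures: how near either level comes to the true value is another matter.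

Applied to this step, the rule turns -30.5 kcal/mol into -36.6 kcal/mol (less 6.1 kcal/mol); the value computed at B3LYP-D3(BJ)/def2-SVP is -37.8 kcal/mol, a gap of 1.2 kcal/mol, inside the margin.

How often such an estimate holds was counted on some computed cases of the class; for further cases it may hold less often.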